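On seeing `C=C/[CH:8]=[N+:6](\C)[CH2-:2].C[C:3]#[C:7]C=O>>C=C[C@@H:8]1[N:6](C)[CH2:2][C:7](C=O)=[C:3]1C`, the forecaster thought of an electron-rich ylide meeting an electron-poor alkyne. Keep that thought in mind while you read the drawing with me.

As drawn, from left to right, this step is a 1,3-dipolar cycloaddition of an azomethine ylide to an alkyne. Partner A is `C=C/[CH:8]=[N+:6](/[CH2-:2])C`, which bears C2, N6 and C8, and partner B is `C[C:3]#[C:7]C=O`, which bears C3 and C7.

What can you read off these structures? In partner A, C8 carries the vinyl group, C2 is a methylene end with the formal negative charge, and N6 carries a methyl group and the formal positive charge. In partner B, C3 carries a methyl group and C7 carries the aldehyde group. C8-C3 and C2-C7 are the two new bonds, and the product holds a five-membered ring of C2, N6, C8, C3 and C7. The triple bond between C3 and C7 is drawn as a double bond in that ring, and the double bond between N6 and C8 as a single bond.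

So where should each partner react most strongly? The forecaster reasoned that the filled orbital of the ylide would lie high and sit on its end carbons. It reasoned that the aldehyde group would pull density from the triple bond and concentrate the empty orbital on C3. The forecaster concluded that the strongest contact would be C8-C3 and that C2-C7 would trail somewhat. You would then expect C8-C3 to be the shorter of the two distances at the transition state.

And the height of the barrier? The forecaster judged that azomethine ylides would be very reactive dipoles. The vinyl group should temper that only moderately. The aldehyde group should strongly lower the acceptor orbital. What about the look of the transition state? The forecaster assumed that the interaction would be strongly favorable and the dipole soft. The transition state should therefore be early, with both forming bonds long.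

Now open the optimised structure, and begin with the distances. There you meet C8-C3 measuring 2.31 Å at the transition state. The forecast of 2.25 Å for C8-C3 turned out 0.06 Å too short, which counts as a hit. The other forming bond appears as C2-C7 measuring 2.49 Å. The forecast of 2.35 Å for C2-C7 turned out 0.14 Å too short, which counts as a hit.

How far have these bonds come? The bond orders are of Wiberg's kind, in the IAO basis and the charges are IAO charges, at B3LYP-D3(BJ)/def2-SVP. The structure has C8-C3 with a bond order of 0.28 at the transition state and C2-C7 with a bond order of 0.18. The two forming bonds have made 21% of their change in bond order on average. The blind forecast that the transition state would be early holds: this is an early transition state. Along the path the bonds change in one stage.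

What happens to the electrons between the partners? Partner A has given up 0.26 e of charge at the transition state, and partner B has taken up 0.26 e of charge at the transition state. For the separate molecules, the gap from the HOMO of partner A to the LUMO of partner B at B3LYP-D3(BJ)/def2-SVP, 2.3 eV, is smaller than the gap from the HOMO of partner B to the LUMO of partner A at B3LYP-D3(BJ)/def2-SVP, 6.5 eV.

Now you can turn to the energies. Here the level is M06-2X/def2-TZVP//B3LYP-D3(BJ)/def2-SVP in the gas phase, energies are told in electronic energy and a barrier is measured from the complex of the two partners, save where something else is named. The cost opens with 7.1 kcal/mol of electronic energy to distort partner A into its transition-state shape at B3LYP-D3(BJ)/def2-SVP in the gas phase. Beside it stands 8.1 kcal/mol of electronic energy to distort partner B into its transition-state shape at B3LYP-D3(BJ)/def2-SVP in the gas phase. Against these the calculation sets an electronic interaction energy of -23.0 kcal/mol between the two distorted partners at the transition state at B3LYP-D3(BJ)/def2-SVP in the gas phase. Where does the path end? The step carries a reaction energy that comes to -69.4 kcal/mol between the minima at the two ends of the path, in electronic energy at M06-2X/def2-TZVP//B3LYP-D3(BJ)/def2-SVP in the gas phase.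

And how high is the saddle point? One set of structures, the saddle point and the minima on both sides as optimised at B3LYP-D3(BJ)/def2-SVP, gives a barrier in electronic energy above the complex of the two partners in the gas phase of 4.9 kcal/mol at B3LYP-D3(BJ)/def2-SVP, 3.7 kcal/mol at M06-2X/6-31G(d), 2.9 kcal/mol at PBE0-D3(BJ)/def2-SVP, 4.6 kcal/mol at ωB97X-D/def2-SVP and 4.5 kcal/mol at M06-2X/def2-TZVP. The blind forecast of 11.0 kcal/mol for the barrier in electronic energy above the complex of the two partners at M06-2X/def2-TZVP//B3LYP-D3(BJ)/def2-SVP in the gas phase turned out 6.5 kcal/mol too high.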